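`CS[C:8](=[S:7])[O:9][c:1]1ccccc1-c1ccc(Br)cc1>>CS[C:8]([S:7][c:1]1ccccc1-c1ccc(Br)cc1)=[O:9]`

`CS[C:8](=[S:7])[O:9][c:1]1ccccc1-c1ccco1>>CS[C:8]([S:7][c:1]1ccccc1-c1ccco1)=[O:9]`

Taken from left to right as drawn, each of the two reactions is a 1,3 shift of an aryl group from oxygen to sulfur in O-aryl thiono compounds.

Both the 4-bromophenyl member and the 2-furyl member contain one reacting unit, and the bonds of that unit change identically in each. On the left-hand side of each reaction, C1 of a benzene ring is bonded to O9, O9 is singly bonded to C8, and C8 is doubly bonded to S7 and also carries a methylsulfanyl group. On the right-hand side, C1 is bonded to S7, S7 is singly bonded to C8, and C8 is doubly bonded to O9. The right-hand side has the new bond C1-S7, and C1-O9 is lost. C8-S7 drops to a single bond, and O9-C8 rises to a double bond. The one group that is changed is the ring substituent on the benzene carbon next to C1. In the 4-bromophenyl member it is a six-membered carbon ring with bromine on the position opposite its point of attachment. In the 2-furyl member it is a five-membered ring containing one oxygen, attached through the carbon beside that oxygen. On both sides of each reaction this group stands next to C1, an atom whose bonds change.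

Lower means more negative or less positive, and a lower member is named only where the two differ by more than 1.0 kcal/mol; a reaction energy is, for both members, the difference between the reactant and the product, each at its lowest located minimum, left-hand side subtracted from right-hand side; only the level changes; the reaction energies stay electronic and in the gas phase; the four numbers rest on the structures optimised at B3LYP-D3(BJ)/def2-SVP.

At B3LYP-D3(BJ)/def2-SVP the reaction energy of the 4-bromophenyl member is -12.8 kcal/mol and that of the 2-furyl member -11.2 kcal/mol: the 4-bromophenyl member is lower in reaction energy by 1.6 kcal/mol.

Taken at B3LYP-D3(BJ)/def2-TZVP, the reaction energy is -14.8 kcal/mol in the 4-bromophenyl member's case and -13.5 kcal/mol in the 2-furyl member's; the two differ by 1.3 kcal/mol, with the 4-bromophenyl member the lower.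

The difference, the 2-furyl member's reaction energy less the 4-bromophenyl member's, is itself a reaction energy: that of a formal exchange, the 2-furyl member's reaction run forwards and the 4-bromophenyl member's run backwards.

As the level changes, the 4-bromophenyl member's reaction energy shifts by -2.0 kcal/mol, the 2-furyl member's by -2.3 kcal/mol; that takes the difference from +1.6 kcal/mol to +1.3 kcal/mol: a change of 0.3 kcal/mol.

For 160 counted pairs from 145 reactions of the class, signs aside, the median is 2.4 kcal/mol for a reaction energy's shift and 0.1 kcal/mol for a difference's change, and 0.4 kcal/mol bounds the change in eight pairs out of ten; ranking is possible at B3LYP-D3(BJ)/def2-SVP for 60 pairs: at B3LYP-D3(BJ)/def2-TZVP the ranking comes out the same in 51, opposite in none, too close to call in 9; this pair was itself counted for the class.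

On a further pair from this class, carry the difference at B3LYP-D3(BJ)/def2-SVP over unchanged; eight times out of ten the difference at B3LYP-D3(BJ)/def2-TZVP lies within 0.4 kcal/mol of that; the ranking is kept in 51 of 60 ranked pairs; one reaction energy alone shifts by 2.4 kcal/mol in the median, at least double the 0.1 kcal/mol of a difference; the 0.4 kcal/mol reflects how the differences scatter, not how accurate either level is.

Held against that rule, this pair's difference changes by 0.3 kcal/mol, within the rule's 0.4 kcal/mol; the ranking is the same both times: the 4-bromophenyl member lies lower at B3LYP-D3(BJ)/def2-SVP and at B3LYP-D3(BJ)/def2-TZVP.

How often such an estimate holds was counted on some computed cases of the class; for further cases it may hold less often.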